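Which bonds have to be made and which broken on the way across `N#C/[CH:8]=[CH:3]/[CH:2]=[CH2:5].c1coc([C:6](c2ccco2)=[S:9])c1>>N#C[C@H:8]1[CH:3]=[CH:2][CH2:5][S:9][C:6]1(c1ccco1)c1ccco1`?

Two bonds have to be made: C8-C6 and C5-S9. The step drawn here, read from left to right, is a hetero-Diels-Alder reaction of a diene with a thiocarbonyl compound.

Take the left side. The diene `[CH2:5]=[CH:2]/[CH:3]=[CH:8]/C#N` is an open chain of four carbons, running C8, C3, C2, C5, with a double bond at each end of the chain, C8-C3 and C2-C5, and the single bond C3-C2 between them. C8 bears one hydrogen and the cyano group. C3 and C2 each bear one hydrogen, and C5 is a methylene end with two hydrogens. The thiocarbonyl compound `[S:9]=[C:6](c1ccco1)c1ccco1` has the double bond C6-S9, and S9 carries nothing else. C6 carries two furan rings, each joined through the ring carbon next to its oxygen.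

Now the right side. The product `N#C[C@H:8]1[CH:3]=[CH:2][CH2:5][S:9][C:6]1(c1ccco1)c1ccco1` is a six-membered ring of five carbons and one sulfur, closed by the two new bonds. Nothing is broken outright on the way, for no atom leaves its partner. What is gone is the second bond of three double bonds: C8-C3 drops to a single bond, C2-C5 drops to a single bond, and C6-S9 drops to a single bond. C3-C2 rises to a double bond, the one double bond of the new ring. In the product, C5 is a methylene group between C2 and S9, and C6 has S9, C8 and the two furan rings as its four neighbours. C8 bears a hydrogen, the cyano group, C3 and C6, four different groups, and it is drawn as a stereocentre with one configuration.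

A reaction energy is the difference between the separate, relaxed molecules of the two sides; electronic energies in the gas phase are used throughout; both levels are run on one set of geometries, from B3LYP-D3(BJ)/def2-SVP. The reaction energy of this step is -21.2 kcal/mol at B3LYP-D3(BJ)/def2-SVP, -15.6 kcal/mol at B3LYP-D3(BJ)/def2-TZVP, a shift of +5.6 kcal/mol. Among the 160 steps counted for this class, the same change of level shifts the reaction energy by +5.4 kcal/mol in the median, by +4.4 kcal/mol to +6.3 kcal/mol in eight of ten; this step is among those counted and lies inside that span. As to a further step of the class, the class's rule gives that step's reaction energy at B3LYP-D3(BJ)/def2-TZVP as the one at B3LYP-D3(BJ)/def2-SVP plus 5.4 kcal/mol, allowing 1.0 kcal/mol (how far that span reaches from its median); what the margin covers is the shift's spread among the counted steps, not the error of either level. This step by the rule: -21.2 kcal/mol plus 5.4 kcal/mol comes to -15.8 kcal/mol; the value computed at B3LYP-D3(BJ)/def2-TZVP is -15.6 kcal/mol, 0.2 kcal/mol away, inside the margin; the rule aside, 5.6 kcal/mol separates the value at B3LYP-D3(BJ)/def2-SVP from the value at B3LYP-D3(BJ)/def2-TZVP. B3LYP-D3(BJ)/def2-TZVP puts this step's reaction energy too high: on the same geometries ωB97M-V/def2-TZVP gives -30.4 kcal/mol.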